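I start with the drawing: `c1cc([CH2:8][C:4][Cl:2])ccn1>>c1cc(/[CH:8]=[CH:4]\[Cl:2])ccn1`. C4 holds Cl2 and C8 and no other atom. C8 holds two hydrogens, H8 among them, and is joined to a six-membered ring with one nitrogen. The point of attachment is the ring carbon opposite that nitrogen. The ring is drawn alike on both sides, and I leave it there. In the product C4 holds Cl2, the former H8 and C8, and C8 keeps one hydrogen and the ring. I can now name what must change. H8-C8 breaks. H8-C4 forms in the same step. C8-C4 rises to a double bond.

The step drawn here, read from left to right, is a 1,2-shift of hydrogen in a singlet carbene.

Two questions are open for me. How high is the saddle point between these two structures? How far does that number differ from one level to another? I need a convention before I count anything. Unless something else is named, barriers are counted from the reactant at its lowest located minimum and given in electronic energy, in the gas phase, at B3LYP-D3(BJ)/def2-SVP. The saddle point and the minima on both sides were optimised at B3LYP-D3(BJ)/def2-SVP, and each other level here is a single point on those geometries.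

I take the geometry's own level to begin with. The hydrogen shift meets a barrier that comes to 10.8 kcal/mol in electronic energy above the reactant at its lowest located minimum at B3LYP-D3(BJ)/def2-SVP in the gas phase. For the whole step, the calculation has a reaction energy of -64.2 kcal/mol in electronic energy between the reactant and the product, each at its lowest located minimum at B3LYP-D3(BJ)/def2-SVP in the gas phase.

I keep those structures and turn to B3LYP/def2-SVP. What does this level say of the saddle point? The step meets a barrier that comes to 10.3 kcal/mol in electronic energy above the reactant at its lowest located minimum at B3LYP/def2-SVP//B3LYP-D3(BJ)/def2-SVP in the gas phase. From end to end it has a reaction energy of -64.6 kcal/mol in electronic energy between the reactant and the product, each at its lowest located minimum at B3LYP/def2-SVP//B3LYP-D3(BJ)/def2-SVP in the gas phase. How large is the shift? Going from B3LYP-D3(BJ)/def2-SVP to B3LYP/def2-SVP//B3LYP-D3(BJ)/def2-SVP, in electronic energy in the gas phase, moves the barrier, counted from the reactant at its lowest located minimum, by 0.5 kcal/mol: the two values count as about the same.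

I commit to one further functional and basis set, PBE0-D3(BJ)/def2-TZVP, on the same structures. What stands at the saddle point now? The hydrogen shift meets a barrier that comes to 9.9 kcal/mol in electronic energy above the reactant at its lowest located minimum at PBE0-D3(BJ)/def2-TZVP//B3LYP-D3(BJ)/def2-SVP in the gas phase. Across the step, the computed value is a reaction energy of -62.4 kcal/mol in electronic energy between the reactant and the product, each at its lowest located minimum at PBE0-D3(BJ)/def2-TZVP//B3LYP-D3(BJ)/def2-SVP in the gas phase. I ask for the shift once again. Going from B3LYP-D3(BJ)/def2-SVP to PBE0-D3(BJ)/def2-TZVP//B3LYP-D3(BJ)/def2-SVP, in electronic energy in the gas phase, moves the barrier, counted from the reactant at its lowest located minimum, by 0.9 kcal/mol: the two values count as about the same.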